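`N#C[C:6]#[N+:4][O-:2].O=C1C=C(Br)C(=O)[CH:9]=[CH:1]1`

Let us draw the ring in which the bonds change: O2, N4, C6, C1, C9, and back to O2. At the saddle point the reacting atoms form a ring of five atoms, three of them from one molecule and two from the other. The three-atom piece comes from `N#C[C:6]#[N+:4][O-:2]`, where O2 carries the formal negative charge, N4 the positive one, and C6 is triply bonded to N4 and bears a cyano group. The two-atom piece comes from `O=C1C=C(Br)C(=O)[CH:9]=[CH:1]1`, a six-membered ring with two carbonyl groups. It has two ring double bonds; one of them carries the bromine, the other is C1-C9 with a hydrogen on each carbon, and that is the one we use.

What has to happen is plain from the drawings. C6-C1 forms and O2-C9 forms. C6-N4 drops to a double bond, and C1-C9 drops to a single bond. The product is `N#C[C:6]1=[N:4][O:2][C@H:9]2C(=O)C(Br)=CC(=O)[C@@H:1]12`, with the new ring fused to the old one along C1 and C9, and with the carbon next to C9 being the carbonyl carbon that neighbours the bromine-bearing carbon.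

Now we ask the questions that the drawings leave open. How high is the barrier for closing this ring? And how does that number depend on the level at which we evaluate it, when the structures stay as they were optimised?

We fix our convention before any energy goes on the board: unless something else is named, an energy here is an electronic energy at B3LYP-D3(BJ)/def2-SVP in the gas phase, and a barrier is counted from the separated molecules. The saddle point and the minima on both sides were optimised at that level, and every other level is a single point on those structures. For the geometry's own level the calculation finds a 9.4 kcal/mol barrier in electronic energy above the separated molecules at B3LYP-D3(BJ)/def2-SVP in the gas phase. The accompanying balance is a reaction energy of -30.2 kcal/mol in electronic energy between the separate, relaxed molecules of the two sides at B3LYP-D3(BJ)/def2-SVP in the gas phase.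

We begin with the same level stripped of its dispersion term, where we get a 17.1 kcal/mol barrier in electronic energy above the separated molecules at B3LYP/def2-SVP//B3LYP-D3(BJ)/def2-SVP in the gas phase. Said as a term of its own, at B3LYP-D3(BJ)/def2-SVP, in electronic energy, the D3(BJ) dispersion term lowers the barrier, counted from the separated molecules, by 7.7 kcal/mol. The two sides are then separated by a reaction energy of -23.5 kcal/mol in electronic energy between the separate, relaxed molecules of the two sides at B3LYP/def2-SVP//B3LYP-D3(BJ)/def2-SVP in the gas phase.

Next we keep the basis set and the dispersion term and exchange the functional, which yields a 9.4 kcal/mol barrier in electronic energy above the separated molecules at PBE0-D3(BJ)/def2-SVP//B3LYP-D3(BJ)/def2-SVP in the gas phase. Against our starting level, in electronic energy in the gas phase, the change from B3LYP-D3(BJ)/def2-SVP to PBE0-D3(BJ)/def2-SVP//B3LYP-D3(BJ)/def2-SVP moves the barrier, counted from the separated molecules, by 0.0 kcal/mol, which counts as about the same. For the overall balance we write down a reaction energy of -37.2 kcal/mol in electronic energy between the separate, relaxed molecules of the two sides at PBE0-D3(BJ)/def2-SVP//B3LYP-D3(BJ)/def2-SVP in the gas phase.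

The remaining level differs from ours in both respects, and there the computed value is a 15.8 kcal/mol barrier in electronic energy above the separated molecules at ωB97X-D/def2-TZVP//B3LYP-D3(BJ)/def2-SVP in the gas phase. Its balance is a reaction energy of -34.9 kcal/mol in electronic energy between the separate, relaxed molecules of the two sides at ωB97X-D/def2-TZVP//B3LYP-D3(BJ)/def2-SVP in the gas phase. As for the shift, in electronic energy in the gas phase, the change from B3LYP-D3(BJ)/def2-SVP to ωB97X-D/def2-TZVP//B3LYP-D3(BJ)/def2-SVP raises the barrier, counted from the separated molecules, by 6.3 kcal/mol.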